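`CC[C:4](CC)([CH2:1]C(C)=O)[S@:6](C)=[O:5]`

C4 carries two ethyl groups and the sulfur S6, which bears a methyl group and the oxygen O5. Its neighbour C1 is a methylene carbon with an acetyl group on it. The step as drawn: `CC[C:4](CC)([CH2:1]C(C)=O)[S@:6](C)=[O:5]>>CC[C:4](CC)=[CH:1]C(C)=O.C[S:6][OH:5]`.

The step drawn here, read from left to right, is a sulfoxide syn elimination.

Which bonds change? H1-C1 breaks and H1-O5 forms. C4-S6 breaks in the same step, and C1-C4 rises to a double bond. In the transition state, the acetyl carbonyl group is s-cis to the forming C1-C4 double bond.

How high should the barrier be? The forecaster reasoned that the ketone next to C1 would make H1 acidic. It expected the new double bond to be conjugated with the ketone and to lower the transition state. The forecaster thought that the tertiary carbon C4 would let the sulfur go readily. The barrier should then lie somewhat below that of a plain alkyl sulfoxide.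

What should the step cost overall? The forecaster argued that the bonds lost and the bonds gained would roughly balance. It expected the gain from conjugation to be offset by the loss of double-bond character in the sulfur-oxygen bond. The step should then be close to thermoneutral and slightly uphill.

How high is the barrier? Here the level is ωB97M-V/def2-TZVP//B3LYP-D3(BJ)/def2-SVP in the gas phase, energies are told in electronic energy and a barrier is measured from the reactant at its lowest located minimum, save where something else is named. The calculation finds a 23.3 kcal/mol barrier at ωB97M-V/def2-TZVP//B3LYP-D3(BJ)/def2-SVP in the gas phase, in electronic energy, above the reactant at its lowest located minimum. The blind forecast of 26.0 kcal/mol for the barrier in electronic energy above the reactant at its lowest located minimum at ωB97M-V/def2-TZVP//B3LYP-D3(BJ)/def2-SVP in the gas phase was 2.7 kcal/mol too high.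

What does the kind of energy do to that figure? Zero-point energy brings a 19.5 kcal/mol barrier at ωB97M-V/def2-TZVP//B3LYP-D3(BJ)/def2-SVP in the gas phase, in electronic energy with zero-point energy, above the reactant at its lowest located minimum. The enthalpy of activation is the heat content of the saddle point minus that of the reactant, with zero-point and thermal vibrational energy counted in. Here it stands as a 19.5 kcal/mol barrier at ωB97M-V/def2-TZVP//B3LYP-D3(BJ)/def2-SVP in the gas phase, in enthalpy, above the reactant at its lowest located minimum. Free energy opens with a 19.2 kcal/mol barrier at ωB97M-V/def2-TZVP//B3LYP-D3(BJ)/def2-SVP in the gas phase, in free energy (harmonic, 1 atm), above the reactant at its lowest located minimum. The low modes give a 19.2 kcal/mol barrier at ωB97M-V/def2-TZVP//B3LYP-D3(BJ)/def2-SVP in the gas phase, in free energy (low modes after Grimme, 1 atm), above the reactant at its lowest located minimum. The standard state gives a 19.2 kcal/mol barrier at ωB97M-V/def2-TZVP//B3LYP-D3(BJ)/def2-SVP in the gas phase, in free energy (harmonic, 1 M), above the reactant at its lowest located minimum and, with those low modes, a 19.2 kcal/mol barrier at ωB97M-V/def2-TZVP//B3LYP-D3(BJ)/def2-SVP in the gas phase, in free energy (low modes after Grimme, 1 M), above the reactant at its lowest located minimum.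

And the level of theory? Keeping the structures of the saddle point and of the minima on both sides as B3LYP-D3(BJ)/def2-SVP gave them, the barrier in electronic energy above the reactant at its lowest located minimum in the gas phase is 14.1 kcal/mol at B3LYP-D3(BJ)/def2-SVP, 20.4 kcal/mol at M06-2X/6-31G(d), 17.4 kcal/mol at ωB97X-D/def2-SVP and 23.3 kcal/mol at ωB97M-V/def2-TZVP. Counted as shifts, set against B3LYP-D3(BJ)/def2-SVP, M06-2X/6-31G(d)//B3LYP-D3(BJ)/def2-SVP raises the barrier, counted from the reactant at its lowest located minimum, by 6.3 kcal/mol; both barriers are in electronic energy in the gas phase. Likewise, set against B3LYP-D3(BJ)/def2-SVP, ωB97X-D/def2-SVP//B3LYP-D3(BJ)/def2-SVP raises the barrier, counted from the reactant at its lowest located minimum, by 3.3 kcal/mol; both barriers are in electronic energy in the gas phase.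

Where does the step lead? The path closes with a reaction energy of 7.4 kcal/mol at ωB97M-V/def2-TZVP//B3LYP-D3(BJ)/def2-SVP in the gas phase, in electronic energy, between the minima at the two ends of the path. The same two ends show a reaction energy of -3.0 kcal/mol at B3LYP-D3(BJ)/def2-SVP in the gas phase, in electronic energy, between the minima at the two ends of the path. The step also has a reaction energy of 14.6 kcal/mol at ωB97M-V/def2-TZVP//B3LYP-D3(BJ)/def2-SVP in the gas phase, in electronic energy, between the separate, relaxed molecules of the two sides. The blind forecast of 3.0 kcal/mol for the reaction energy in electronic energy between the separate, relaxed molecules of the two sides at ωB97M-V/def2-TZVP//B3LYP-D3(BJ)/def2-SVP in the gas phase was 11.6 kcal/mol too low.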